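`[N-:5]=[N+:1]=[O:4].CC(=O)OC[CH:6]=[C:3](C)C>>CC(=O)OC[C@@H:6]1[O:4][N:1]=[N:5][C:3]1(C)C`

`[N-:5]=[N+:1]=[O:4].COC(=O)[CH:6]=[C:3](C)C>>COC(=O)[C@H:6]1[O:4][N:1]=[N:5][C:3]1(C)C`

One class holds both reactions shown: taken from left to right as drawn, either one is a 1,3-dipolar cycloaddition of nitrous oxide to an alkene.

The acetoxymethyl member and the methoxycarbonyl member share one reacting core: nitrous oxide, with its atoms in the chain N5, N1, O4, and an alkene whose double bond C6-C3 carries two methyl groups on C3 and one hydrogen on C6. Each left-hand side consists of these two separate molecules. Each right-hand side is a single molecule built on a five-membered ring, running C6, O4, N1, N5, C3 and back to C6. Two bonds form: O4-C6 and N5-C3. O4-N1 drops to a single bond, and C6-C3 drops to a single bond as well. The formal charges drawn on N1 and N5 are absent from the ring. The one group that differs stands on C6, an atom whose bonds change. In the acetoxymethyl member, a methylene carbon is bonded to C6, and an oxygen on that methylene carbon links the acetyl carbonyl group, whose carbon stands three bonds from C6. In the methoxycarbonyl member, the carbonyl carbon is itself bonded to C6, and the methoxy group is attached to that carbonyl carbon. On the right-hand side, the same group is a substituent on the ring carbon C6, which now holds O4.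

A reaction energy is, for both members, the difference between the separate, relaxed molecules of the two sides, left-hand side subtracted from right-hand side; which member has the lower, that is the more negative, reaction energy is said only for differences above 1.0 kcal/mol; the four reaction energies are electronic energies, computed at B3LYP-D3(BJ)/def2-SVP; the four numbers rest on the structures optimised in the gas phase. The acetoxymethyl member has a reaction energy of -8.1 kcal/mol in the gas phase, the methoxycarbonyl member one of -2.4 kcal/mol; the difference comes to 5.7 kcal/mol, and the lower value belongs to the acetoxymethyl member. The reaction energies in a conductor-like polarizable continuum model of toluene are -9.4 kcal/mol (the acetoxymethyl member) and -3.5 kcal/mol (the methoxycarbonyl member), so that the acetoxymethyl member lies 5.9 kcal/mol lower. Run the methoxycarbonyl member's reaction forwards and the acetoxymethyl member's backwards, on paper: the energy of that exchange is the methoxycarbonyl member's reaction energy less the acetoxymethyl member's. As the medium changes, the acetoxymethyl member's reaction energy shifts by -1.3 kcal/mol, the methoxycarbonyl member's by -1.1 kcal/mol; the difference between the two changes by 0.2 kcal/mol, from +5.7 kcal/mol to +5.9 kcal/mol. For this class the count runs over 242 pairs, which draw on 211 reactions: the median shift of a reaction energy is 1.0 kcal/mol in size, the median change of a difference 0.3 kcal/mol; eight in ten differences change by 0.6 kcal/mol or less; 177 pairs can be ranked in the gas phase, and in the conductor-like model of toluene the ranking is unchanged in 166, reversed in none and lost, as too close, in 11; this pair is one of the pairs counted for the class. For a pair of the class that was not counted, the difference in the gas phase serves as the estimate in the conductor-like model of toluene, to within 0.6 kcal/mol eight times out of ten; the ranking is kept in 166 of 177 ranked pairs; one reaction energy alone shifts by 1.0 kcal/mol in the median, at least double the 0.3 kcal/mol of a difference; the 0.6 kcal/mol reflects how the differences scatter, not how accurate the continuum model is. Carried over unchanged, this pair's difference would be off by 0.2 kcal/mol, within the 0.6 kcal/mol allowed; the ranking is the same both times: the acetoxymethyl member lies lower in the gas phase and in the conductor-like model of toluene.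

How often such an estimate holds was counted on some computed cases of the class; for further cases it may hold less often.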